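This case turns on one group, and the drawn structures already show where it stands. The trifluoroacetyl member is drawn as `[CH:2]#[N+:8][CH2-:5].O=C(C(F)(F)F)[CH:7]=[CH2:1]>>O=C(C(F)(F)F)[C@@H:7]1[CH:2]=[N:8][CH2:5][CH2:1]1`, and the cyanomethyl member as `[CH:2]#[N+:8][CH2-:5].N#CC[CH:7]=[CH2:1]>>N#CC[C@H:7]1[CH:2]=[N:8][CH2:5][CH2:1]1`. In both, the three-atom unit `[CH:2]#[N+:8][CH2-:5]` meets a terminal alkene whose carbons are C7 and C1. Two bonds form, C2-C7 and C5-C1. The product `O=C([C@@H:7]1[CH:2]=[N:8][CH2:5][CH2:1]1)C(F)(F)F` of the trifluoroacetyl member holds a five-membered ring, and the cyanomethyl product holds the same ring. The varied group stands on C7, an atom that gains a bond. In the trifluoroacetyl member a carbonyl carbon is bonded directly to C7. In the cyanomethyl member a saturated carbon stands between C7 and the cyano group.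

The forecaster reasoned that the three-atom unit would donate from C5 toward C1 while C2 closed on C7. It reasoned that the cyano group could not conjugate with the double bond across the saturated carbon, and it expected a barrier close to that of a plain alkene. The forecaster thought that the carbonyl on C7 would be conjugated with the double bond and that the trifluoromethyl group behind it would drain electron density further. It expected the empty orbital of the alkene to lie low, and it expected stronger donation into C1. The forecaster concluded that the trifluoroacetyl member would have the lower barrier, and it expected a clear gap between the two.

The level is ωB97M-V/def2-TZVP//B3LYP-D3(BJ)/def2-SVP in the gas phase, the energies are given in electronic energy and a barrier is counted from the separated molecules, unless something else is named. On the direction of the effect, the blind forecast that the trifluoroacetyl member would have the lower barrier holds: the barrier in electronic energy above the separated molecules at ωB97M-V/def2-TZVP//B3LYP-D3(BJ)/def2-SVP in the gas phase for the trifluoroacetyl member, -2.6 kcal/mol, is lower than that for the cyanomethyl member, 5.0 kcal/mol. The blind forecast of 8.0 kcal/mol for the gap by which the trifluoroacetyl member would lie below the other, both barriers taken in electronic energy above the separated molecules at ωB97M-V/def2-TZVP//B3LYP-D3(BJ)/def2-SVP in the gas phase, came out 0.4 kcal/mol too large, which counts as a hit. In the calculation, the barrier in electronic energy above the separated molecules at ωB97M-V/def2-TZVP//B3LYP-D3(BJ)/def2-SVP in the gas phase of the trifluoroacetyl member lies 7.6 kcal/mol below that of the cyanomethyl member.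

The bond to ask about next is C2-C7, which ends on the atom that carries the varied group. In the optimised structures, C2-C7 at the transition state of the trifluoroacetyl member, 2.59 Å, is longer than that bond at the transition state of the cyanomethyl member, 2.42 Å. Bond orders are Wiberg bond orders in the IAO basis, at B3LYP-D3(BJ)/def2-SVP, and the share of its change in bond order that C2-C7 has made at the transition state of the cyanomethyl member, 25%, is larger than that at the transition state of the trifluoroacetyl member, 13%. The other new bond is C5-C1, which ends on the unsubstituted alkene carbon. There, C5-C1 at the transition state of the trifluoroacetyl member, 2.36 Å, is shorter than that bond at the transition state of the cyanomethyl member, 2.40 Å. The share of its change in bond order that C5-C1 has made at the transition state of the cyanomethyl member, 27%, and that at the transition state of the trifluoroacetyl member, 26%, are about the same.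

Each member can then be read on its own. Within the cyanomethyl member, C2-C7 at the transition state of the cyanomethyl member, 2.42 Å, and C5-C1, 2.40 Å, are about the same, and C5-C1 and C2-C7 are about equally far along at the transition state of the cyanomethyl member. Within the trifluoroacetyl member, C2-C7 at the transition state of the trifluoroacetyl member, 2.59 Å, is longer than C5-C1, 2.36 Å. For the position on the path, the transition state is early in both members. Where the step ends, the reaction energy in electronic energy between the separate, relaxed molecules of the two sides at ωB97M-V/def2-TZVP//B3LYP-D3(BJ)/def2-SVP in the gas phase for the cyanomethyl member, -76.2 kcal/mol, is lower than that for the trifluoroacetyl member, -74.9 kcal/mol.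

Which distance at the transition state goes with the barrier in this pair?

In this pair the lower barrier in electronic energy above the separated molecules at ωB97M-V/def2-TZVP//B3LYP-D3(BJ)/def2-SVP in the gas phase goes with the longer C2-C7 distance at the transition state.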